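In `C[C:2]#[C:1]C.FC(F)[S:5][OH:8]>>C/[CH:2]=[C:1](\C)[S@:5](C(F)F)=[O:8]` two bonds have to form, C2-H8 and C1-S5, and one has to break, O8-H8. The alkyne `C[C:2]#[C:1]C` brings the triple bond C2-C1, which is drawn double in the product, and each of these two carbons keeps its methyl group. The partner `[OH:8][S:5]C(F)F` brings H8 on O8, and O8 stays attached to S5, which also keeps its difluoromethyl group; the single bond S5-O8 is drawn double in the product. H8 thus ends on C2, and S5 ends on C1. As drawn, from left to right, this step is a syn addition of a sulfenic acid to an alkyne over five centres, giving the vinyl sulfoxide.

How high is the barrier of this step? From which starting point is that height counted, with which method, and in which medium? What happens to the number when each of these choices is changed? Unless something else is named, an energy here is an electronic energy at ωB97M-V/def2-TZVP on geometries from B3LYP-D3(BJ)/def2-SVP in the gas phase and a barrier is counted from the separated molecules. For this saddle point the calculation arrives at a barrier that comes to 19.0 kcal/mol above the separated molecules, in electronic energy at ωB97M-V/def2-TZVP//B3LYP-D3(BJ)/def2-SVP in the gas phase.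

The separated molecules are one possible zero. The two partners also form a complex, a minimum at the reactant end of the path, and that minimum offers a second zero. Measured from there, the same saddle point stands at a barrier that comes to 26.6 kcal/mol above the complex of the two partners, in electronic energy at ωB97M-V/def2-TZVP//B3LYP-D3(BJ)/def2-SVP in the gas phase. How far apart do the two zeros lie with the method that supplied the geometries? Counted from the complex of the two partners the barrier in electronic energy at B3LYP-D3(BJ)/def2-SVP in the gas phase is 11.2 kcal/mol higher than counted from the separated molecules. The depth of the complex is no sharp number here: in a double-zeta basis close partners borrow each other's basis functions, and that lowers both the complex and the transition state by a few kcal/mol against the separated molecules.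

Now the zero stays with the separated molecules and the method changes, while the structures stay as they are. With the saddle point and the minima on both sides kept as optimised at B3LYP-D3(BJ)/def2-SVP, the barrier in electronic energy above the separated molecules in the gas phase comes to 11.9 kcal/mol at B3LYP-D3(BJ)/def2-SVP, 10.2 kcal/mol at PBE0-D3(BJ)/def2-SVP, 17.3 kcal/mol at ωB97X-D/def2-SVP and 19.0 kcal/mol at ωB97M-V/def2-TZVP. What does each of the two other methods on the same basis set do to the number, held against the method behind the geometries? Set against B3LYP-D3(BJ)/def2-SVP, PBE0-D3(BJ)/def2-SVP//B3LYP-D3(BJ)/def2-SVP lowers the barrier, counted from the separated molecules, by 1.7 kcal/mol; both barriers are in electronic energy in the gas phase. For the other method, set against B3LYP-D3(BJ)/def2-SVP, ωB97X-D/def2-SVP//B3LYP-D3(BJ)/def2-SVP raises the barrier, counted from the separated molecules, by 5.4 kcal/mol; both barriers are in electronic energy in the gas phase.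

What remains is the medium, treated here with two continuum models for each of two solvents. For the solvent of the first pair, going from the gas phase to a conductor-like polarizable continuum model of toluene at B3LYP-D3(BJ)/def2-SVP, in electronic energy, raises the barrier, counted from the separated molecules, by 1.4 kcal/mol. The second model of that pair adds its own figure: going from the gas phase to the SMD (solvation model based on density) continuum model of toluene at B3LYP-D3(BJ)/def2-SVP, in electronic energy, raises the barrier, counted from the separated molecules, by 1.8 kcal/mol. The other solvent receives the same two treatments. With the first model, going from the gas phase to a conductor-like polarizable continuum model of acetonitrile at B3LYP-D3(BJ)/def2-SVP, in electronic energy, raises the barrier, counted from the separated molecules, by 2.4 kcal/mol. With the second, going from the gas phase to the SMD (solvation model based on density) continuum model of acetonitrile at B3LYP-D3(BJ)/def2-SVP, in electronic energy, raises the barrier, counted from the separated molecules, by 2.8 kcal/mol.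

Where does the step lead, once `C/C=C(\C)[S@@](=O)C(F)F` stands at the end of the path? The step has a -9.1 kcal/mol reaction energy between the minima at the two ends of the path, in electronic energy at B3LYP-D3(BJ)/def2-SVP in the gas phase. The step shows a -16.0 kcal/mol reaction energy between the minima at the two ends of the path, in electronic energy at ωB97M-V/def2-TZVP//B3LYP-D3(BJ)/def2-SVP in the gas phase.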